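Bonds to make and break, by label, start from the drawing: `C[C:2]#[N+:6][O-:7].C[C:5](C)=[CH2:1]>>C[C:2]1=[N:6][O:7][CH2:1][C:5]1(C)C`. The step drawn here, read from left to right, is a 1,3-dipolar cycloaddition of a nitrile oxide to an alkene.

Two bonds form: C2-C5 and O7-C1, each a new link between the two molecules. No link between atoms is gone outright. C5-C1 drops to a single bond, and C2-N6, a triple bond on the left, is a double bond on the right. On the left stand the nitrile oxide `C[C:2]#[N+:6][O-:7]`, with a formal plus on N6 and a formal minus on O7, and the alkene `[CH2:1]=[C:5](C)C`. C2 carries a methyl group, C5 carries two methyl groups, and C1 is the methylene end. On the right stands one neutral molecule, `C[C:2]1=[N:6][O:7][CH2:1][C:5]1(C)C`, a five-membered ring of three carbons, one nitrogen and one oxygen. In that ring O7 is bonded to N6 and C1, and C5 is bonded to C2 and C1.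

One set of geometries, optimised at B3LYP-D3(BJ)/def2-SVP, serves both levels; the comparison is of electronic energies in the gas phase; a reaction energy is the difference between the separate, relaxed molecules of the two sides. This step's reaction energy is -32.6 kcal/mol at B3LYP/def2-SVP and -39.5 kcal/mol at B3LYP-D3(BJ)/def2-SVP, a shift of -6.9 kcal/mol. Within the class, over 1,539 counted steps, the same change of level shifts the reaction energy by -7.3 kcal/mol in the median, by -8.8 kcal/mol to -5.9 kcal/mol in eight of ten; among those counted, this step lies inside that span. Given a further step of the class, the estimate of the reaction energy at B3LYP-D3(BJ)/def2-SVP is the value at B3LYP/def2-SVP less 7.3 kcal/mol, usually to within 1.5 kcal/mol, that span's farthest reach from its median; the margin tells how well the one level can stand in for the other in this class, not how accurate either is. For this step the rule yields -32.6 kcal/mol less 7.3 kcal/mol, that is -39.9 kcal/mol; the calculation at B3LYP-D3(BJ)/def2-SVP has -39.5 kcal/mol, 0.4 kcal/mol away, inside the margin.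

How often such an estimate holds was counted on some computed cases of the class; for further cases it may hold less often.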